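On the nitrone `COc1ccc(/[CH:5]=[N+:6](/C)[O-:3])cc1`, the carbon C5 bears one hydrogen and a para-methoxyphenyl group, attached through the ring carbon opposite the methoxy group, and the nitrogen N6 bears a methyl group and the oxygen O3. N6 carries the positive formal charge and O3 the negative one. On the alkyne `C[C:2]#[CH:8]`, the internal carbon C2 bears a methyl group and the terminal carbon C8 bears one hydrogen. The product as drawn is `COc1ccc([C@@H:5]2[N:6](C)[O:3][C:2](C)=[CH:8]2)cc1`. The step drawn here, read from left to right, is a 1,3-dipolar cycloaddition of a nitrone to an alkyne. The three atoms C5, N6 and O3 make up the nitrone unit, and its two ends, C5 and O3, are the atoms that gain new partners. C5-C8 forms between the aryl-bearing carbon of the nitrone and the hydrogen-bearing end of the alkyne. O3-C2 forms between the oxygen of the nitrone and the methyl-bearing carbon of the alkyne. C5-N6 drops to a single bond, and C8-C2, a triple bond in the alkyne, drops to a double bond. The product has a ring of five atoms, read round as C5, N6, O3, C2 and C8. The product carries no formal charge on N6 or O3. C5 now bears four different groups, namely hydrogen, the aryl group, N6 and C8, and the product is drawn with one configuration at this carbon. No structure was relaxed in a solvent model: each such model acts on the gas-phase geometries as they are; each barrier stands above the separated molecules; every barrier here is an electronic energy at B3LYP-D3(BJ)/def2-SVP. This step's barrier stands at 12.4 kcal/mol in the gas phase and at 14.7 kcal/mol in a conductor-like polarizable continuum model of toluene; the shift with the change of medium is +2.3 kcal/mol. Among the steps counted for the class, 474 in all, the barrier shifts by a median of +2.1 kcal/mol, in eight of ten steps by +1.3 kcal/mol to +2.7 kcal/mol; this step is one of the counted; it lies within that span. As for a further step of this class, its barrier in the gas phase plus 2.1 kcal/mol stands for the one in the conductor-like model of toluene, plus or minus 0.8 kcal/mol (so far does the span reach from its median); the margin is as wide as the shift scatters in the class and says nothing of a model's accuracy. Carried out on this step, the rule gives 12.4 kcal/mol plus 2.1 kcal/mol, that is 14.5 kcal/mol; in the conductor-like model of toluene the calculation finds 14.7 kcal/mol, and that leaves 0.2 kcal/mol, inside the margin; with nothing added the gap would be 2.3 kcal/mol.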